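The trifluoromethyl member is drawn as `C[C:3]#[N+:8][O-:2].C[C:6](C)=[N:9]C(F)(F)F>>C[C:3]1=[N:8][O:2][C:6](C)(C)[N:9]1C(F)(F)F`, and the cyanomethyl member as `C[C:3]#[N+:8][O-:2].C[C:6](C)=[N:9]CC#N>>C[C:3]1=[N:8][O:2][C:6](C)(C)[N:9]1CC#N`.

The two reactions shown share their class: either one, taken from left to right as drawn, is a 1,3-dipolar cycloaddition of a nitrile oxide to an imine.

Both members start from the same nitrile oxide on the left-hand side: C3 carries a methyl group and is triply bonded to N8, which stands between C3 and O2 and bears a formal positive charge, while O2 bears a formal negative charge. Beside it stands an imine in which C6, carrying two methyl groups, is doubly bonded to N9. The right-hand side of each member is a single neutral molecule with a ring of five atoms: C3, N8, O2, C6 and N9. Two bonds are new in that ring, C3-N9 and O2-C6. C3-N8 drops to a double bond, and N9-C6 drops to a single bond; no bond between labelled atoms is gone altogether. The one changed group stands on N9, an atom whose bonds change, on both sides of each reaction. In the trifluoromethyl member, N9 bears a carbon with three fluorine atoms. In the cyanomethyl member, N9 bears a methylene carbon, and the cyano group stands one atom further off, on that methylene carbon.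

The level B3LYP-D3(BJ)/def2-SVP and electronic energy are common to the four reaction energies; the same structures, those optimised in the gas phase, are used in both media; both reaction energies are defined alike: the difference between the separate, relaxed molecules of the two sides, with the left-hand side subtracted; which member has the lower, that is the more negative, reaction energy is said only for differences above 1.0 kcal/mol.

For the reaction energy in the gas phase the calculation returns -40.9 kcal/mol for the trifluoromethyl member and -41.5 kcal/mol for the cyanomethyl member; neither is named as the lower, since 0.6 kcal/mol is too close to call.

The reaction energies in a conductor-like polarizable continuum model of acetonitrile are -36.9 kcal/mol (the trifluoromethyl member) and -41.0 kcal/mol (the cyanomethyl member): a difference of 4.1 kcal/mol, and the cyanomethyl member lies lower.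

On paper, the cyanomethyl member's reaction forwards and the trifluoromethyl member's backwards add up to an exchange, whose energy is the cyanomethyl member's reaction energy less the trifluoromethyl member's.

As the medium changes, the trifluoromethyl member's reaction energy shifts by +4.0 kcal/mol, the cyanomethyl member's by +0.5 kcal/mol; with its sign, the difference is -0.6 kcal/mol before and -4.1 kcal/mol after the change, 3.5 kcal/mol apart.

The count for this class covers 79 pairs built from 66 reactions: this change of medium shifts a reaction energy by 0.7 kcal/mol and the difference within a pair by 0.8 kcal/mol, median sizes; in eight pairs out of ten the difference changes by at most 1.4 kcal/mol; for the 66 pairs that can be ranked in the gas phase, the ranking in the conductor-like model of acetonitrile is the same in 65, reversed in none and too close to call in 1; this pair is one of the pairs counted for the class.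

If a further pair from the class is to be judged, estimate the difference in the conductor-like model of acetonitrile by the one in the gas phase; eight times out of ten the two lie within 1.4 kcal/mol; the ranking is kept in 65 of 66 ranked pairs; for a single reaction energy the median shift, 0.7 kcal/mol, is not above the 0.8 kcal/mol by which a difference changes; the counts compare one setting with the other and give no verdict on the continuum model.

This pair: a change of 3.5 kcal/mol in the difference, outside the 1.4 kcal/mol that covers eight pairs in ten; no ranking can be given in the gas phase; in the conductor-like model of acetonitrile the cyanomethyl member is the lower.

How often such an estimate holds was counted on some computed cases of the class; for further cases it may hold less often.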